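Read the reactant `[H]/N=[C:8]1\[O:4][CH2:9][CH:3]=[CH:1]1` as drawn. It is a five-membered ring made of C8, O4, C9, C3 and C1. C8 carries an imine nitrogen outside the ring and sits between O4 and C1. C9 is a methylene group bonded to O4 and C3. C3 bears H3 and is double-bonded to C1. The products are `[CH3:9][C:3]#[CH:1]` and `N=[C:8]=[O:4]`. To get there, C8-C1 breaks, C9-O4 breaks, C3-H3 breaks and C9-H3 forms, so that C9 becomes a methyl carbon. C1-C3 is drawn double in the reactant and triple in the product, and C8-O4 is drawn single in the reactant and double in the product. The reacting atoms make up a ring of six at the saddle point.

What would one say from the drawings alone? The forecaster reasoned that the hydrogen shift from C3 to the neighbouring C9 should be the hard part. It pictured H3 bridging the two carbons in a three-centre arrangement that would hold the hydrogen poorly. The forecaster thought the new alkyne should want to be linear where the ring kept a bent alkene, so it expected a demanding climb. It also reasoned that C9-O4 would have to loosen so that C9 could turn into a methyl carbon, and it expected this bond to have decayed further than C3-H3.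

The data set of Grambow, Pattanaik and Green gives the saddle point and the energies at B97-D3/def2-mSVP: enthalpies in the gas phase, each side as the set optimised it, the molecules of a side together as one complex. Ours, at B3LYP-D3(BJ)/def2-SVP on the set's geometries, are the bond orders (Wiberg, IAO basis), the IAO charges and any energy named at that level. The set checked that the motion of the imaginary mode fits the bonds that change, and it reports no path followed down from the saddle point.

How long are the four bonds at the saddle point? The calculation gives lengths of 1.40 Å for C9-H3 and 1.29 Å for C3-H3 and 1.64 Å for C8-C1 and 2.91 Å for C9-O4 at the transition state. For reference, the ring has C9-O4 at 1.44 Å in the reactant and C3-H3 at 1.09 Å. On the bond from C3 to hydrogen: the blind forecast of 1.40 Å for C3-H3 at the transition state was 0.11 Å too long, which counts as a hit. On the carbon-oxygen bond: the forecast of 1.95 Å for C9-O4 was 0.96 Å too short.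

How far has each bond come? By the bond orders, C9-O4 has made 87% of its change in bond order, and C8-C1 has made 31% of its change in bond order. For the two bonds to H3, C3-H3 has made 52% of its change in bond order, and C9-H3 has made 47% of its change in bond order. On these two breaking bonds: the blind forecast that C9-O4 would be further along than C3-H3 at the transition state holds: at the transition state, C9-O4 is further along than C3-H3. On the two ring bonds, the bond order of C9-O4 at the transition state, 0.13, is smaller than that of C8-C1, 0.73. Where does the charge sit once C9-O4 has opened this wide? The calculation puts a charge of -0.36 e on O4 in the reactant, against a charge of -0.55 e on O4 at the transition state. Over the four bonds, the four forming and breaking bonds have made 54% of their change in bond order on average, and this is a central transition state.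

How high is the climb? The calculation gives a barrier above the reactant that comes to 92.4 kcal/mol. On that height: the blind forecast of 62.0 kcal/mol for the barrier was 30.4 kcal/mol too low. Comparing the two sides, the calculation gives a reaction energy that comes to 17.2 kcal/mol. For the way back it gives a reverse barrier of 75.2 kcal/mol above the products' complex.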